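Notes to self on the loss of carbon monoxide from `[H]/[N:2]=[C:3](\C)[NH:4][CH:1]=[O:9]`. What sits where: C1 is a formyl carbon, carrying H1, doubly bonded to O9 and singly bonded to N4. N4 bears one hydrogen and links C1 to C3. C3 carries a methyl group and is doubly bonded to N2, which has one hydrogen of its own. The products are `[O+:9]#[C-:1]` and `C[C+:3]([NH2:2])[NH-:4]`. So H1 has to change partners and the formyl group has to come off. N2-H1 forms. C1-H1 breaks. N4-C1 breaks. In the drawings, C3-N2 drops to a single bond and C1-O9 rises to a triple bond. The reacting atoms H1, C1, N4, C3 and N2 close a ring of five atoms at the transition state.

What would one expect from the structures alone? The forecaster reasoned that N4 pushes electron density into the formyl carbon and that H1 thereby becomes hydride-like (probably a mistake about H1, which should be proton-like as it passes to a basic imine nitrogen). It reasoned that H1 would therefore leave C1 and approach N2 while the link from N4 to C1 had not yet stretched much, and that the cleavage would finish afterwards as C1 turns into carbon monoxide. From that unevenness the forecaster concluded that the path would pass one transition state in two stages. The saddle point was expected to lie roughly midway between the reactant and product geometries. On the height, the forecaster argued that moving a hydrogen between carbon and nitrogen around a ring should suffer from poor overlap. It reasoned that the amide-type conjugation between N4 and C1 would have to be given up as well, and that expelling carbon monoxide should bring little energy back.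

Conventions before any number: energies are given in electronic energy at B3LYP-D3(BJ)/def2-SVP in the gas phase, unless something else is named, and a barrier is counted from the minimum at the reactant end of the path; bond orders are Wiberg bond orders in the IAO basis.

Now along the path, reactant end to product end. The place to look at is H1 between its two partners, with an eye on the N4-C1 distance: at 25% of the stretch of the path in which the bonds change the energy at B3LYP-D3(BJ)/def2-SVP is 42.2 kcal/mol, with N2-H1 at 1.25 Å (bond order 0.47), C1-H1 at 1.50 Å (0.42), N4-C1 at 1.61 Å (0.81). Where is the top? At this level the transition state comes at 27% of the stretch of the path in which the bonds change. The climb comes out at this level as a barrier of 42.4 kcal/mol in electronic energy above the minimum at the reactant end of the path at B3LYP-D3(BJ)/def2-SVP in the gas phase, and beside it stands a barrier of 43.0 kcal/mol in electronic energy above the minimum at the reactant end of the path at ωB97M-V/def2-TZVP//B3LYP-D3(BJ)/def2-SVP in the gas phase. On the height, the blind forecast of 40.0 kcal/mol for the barrier in electronic energy above the minimum at the reactant end of the path at B3LYP-D3(BJ)/def2-SVP in the gas phase came out 2.4 kcal/mol too low. On the location of the saddle point, the blind forecast that the transition state would be central holds: the saddle point is central.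

How do the two bonds to H1 relate? The calculation finds that along the path C1-H1 and N2-H1 change together. For the link to the formyl carbon, the calculation says that at the transition state, N4-C1 is less advanced than N2-H1.

Next, look beyond the top, at what still holds carbon monoxide to N4 once H1 sits on N2: at 76% of the stretch of the path in which the bonds change the energy at B3LYP-D3(BJ)/def2-SVP is 25.5 kcal/mol, with N2-H1 at 1.02 Å (bond order 0.85), C1-H1 at 2.12 Å (0.05), N4-C1 at 2.09 Å (0.29).

That leaves two verdicts. On the sequence: the blind forecast that N2-H1 would change before N4-C1 along the path has the numbers leaning for it: they put N2-H1 ahead, though not by enough on every measure for a firm call. On the shape of the path: the forecast that the path would run in two stages does not hold: the path has a single stage.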